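Bonds to make in `[CH2:7]=[S+:8][O-:9].COC(=O)[CH:4]=[CH2:6]>>COC(=O)[C@H:4]1[CH2:7][S:8][O:9][CH2:6]1`: C7-C4 and O9-C6. As drawn, from left to right, this step is a 1,3-dipolar cycloaddition of a sulfine (a thiocarbonyl oxide) to an alkene. Left side, two molecules. The sulfine `[CH2:7]=[S+:8][O-:9]` is a three-atom chain: C7, a methylene carbon, is double-bonded to S8, which carries the formal plus charge, and S8 is singly bonded to O9, which carries the formal minus charge. The alkene `COC(=O)[CH:4]=[CH2:6]` is methyl acrylate: C4 bears one hydrogen and the methoxycarbonyl group, and C6 is the methylene end. No bond is lost outright: C7-S8 drops to a single bond, and C4-C6 drops to a single bond. Right side, one neutral molecule, `COC(=O)[C@H:4]1[CH2:7][S:8][O:9][CH2:6]1`: a saturated five-membered ring running C4, C7, S8, O9, C6 and back to C4, with sulfur and oxygen as neighbours. C4 is drawn as a stereocentre with a defined configuration. All energies are electronic energies in the gas phase; each reaction energy is taken between the separate, relaxed molecules of the two sides; the geometries come from B3LYP-D3(BJ)/def2-SVP and stay the same at both levels. The reaction energy of this step is -44.0 kcal/mol at B3LYP-D3(BJ)/def2-SVP, -34.6 kcal/mol at ωB97M-V/def2-TZVP: a shift of +9.4 kcal/mol. Over 512 counted steps of this class, the median shift is +8.1 kcal/mol and eight of ten fall between +6.5 kcal/mol and +9.6 kcal/mol; this step, one of those counted, lies inside that span. On a further step of the class, the reaction energy at ωB97M-V/def2-TZVP is estimated as the one at B3LYP-D3(BJ)/def2-SVP plus 8.1 kcal/mol, allowing 1.6 kcal/mol (how far the span above reaches from its median); it is the shift's spread that the margin measures: how near either level comes to the true value is another matter. This step by the rule: -44.0 kcal/mol plus 8.1 kcal/mol comes to -35.9 kcal/mol; the calculation at ωB97M-V/def2-TZVP has -34.6 kcal/mol, 1.3 kcal/mol away, inside the margin.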